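`CC(=O)Oc1ccc[c:6](-[c:1]2[n:3][o:7][c:4](=O)[o:5]2)c1`

A: Start at C6, the aryl carbon that carries the heterocycle through C1; the acetoxy group stands meta to C6. C1 is bonded to N3 and O5, and the ring runs on from N3 through O7 and C4 back to O5. C4 also bears an exocyclic carbonyl oxygen. The reaction as drawn is `CC(=O)Oc1ccc[c:6](-[c:1]2[n:3][o:7][c:4](=O)[o:5]2)c1>>CC(=O)Oc1ccc[c:6]([N:3]=[C:1]=[O:5])c1.O=[C:4]=[O:7]`.

B: Which bonds have to change between those two sides?

A: C6-N3 forms, while C6-C1, N3-O7 and C4-O5 break. C1-O5 rises to a double bond, and O7-C4 rises to a double bond. The aryl group ends on N3, and C4 leaves with O7 as carbon dioxide.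

B: What do we call the step?

A: As drawn, from left to right, this step is a loss of carbon dioxide from a dioxazolone to an isocyanate (the Lossen type).

B: How high is its saddle point, and which number deserves the name "the barrier"?

A: We begin with a convention: energies are given in electronic energy at ωB97M-V/def2-TZVP//B3LYP-D3(BJ)/def2-SVP in the gas phase, unless something else is named, and a barrier is counted from the reactant at its lowest located minimum. On that footing the saddle point carries a barrier in electronic energy above the reactant at its lowest located minimum at ωB97M-V/def2-TZVP//B3LYP-D3(BJ)/def2-SVP in the gas phase that comes to 44.2 kcal/mol.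

B: That is the bare electronic number. What comes with the vibrations?

A: The next rung is a barrier in electronic energy with zero-point energy above the reactant at its lowest located minimum at ωB97M-V/def2-TZVP//B3LYP-D3(BJ)/def2-SVP in the gas phase that comes to 40.9 kcal/mol. Beyond it the calculation has a barrier in enthalpy above the reactant at its lowest located minimum at ωB97M-V/def2-TZVP//B3LYP-D3(BJ)/def2-SVP in the gas phase that comes to 41.7 kcal/mol.

B: And the free energy?

A: The plain form is a barrier in free energy (harmonic, 1 atm) above the reactant at its lowest located minimum at ωB97M-V/def2-TZVP//B3LYP-D3(BJ)/def2-SVP in the gas phase that comes to 39.5 kcal/mol. With the other treatment of the vibrations, the step has a barrier in free energy (low modes after Grimme, 1 atm) above the reactant at its lowest located minimum at ωB97M-V/def2-TZVP//B3LYP-D3(BJ)/def2-SVP in the gas phase that comes to 40.0 kcal/mol.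

B: Those are per atmosphere. What does a change of standard state involve?

A: The standard state of a dissolved species is the reference concentration at which its free energy is counted. The harmonic form then stands at a barrier in free energy (harmonic, 1 M) above the reactant at its lowest located minimum at ωB97M-V/def2-TZVP//B3LYP-D3(BJ)/def2-SVP in the gas phase that comes to 39.5 kcal/mol. Its partner is a barrier in free energy (low modes after Grimme, 1 M) above the reactant at its lowest located minimum at ωB97M-V/def2-TZVP//B3LYP-D3(BJ)/def2-SVP in the gas phase that comes to 40.0 kcal/mol.

B: From where have we been counting all this?

A: So far from the reactant at its lowest located minimum. The path has a starting point of its own, and there the calculation shows a barrier in electronic energy above the minimum at the reactant end of the path at ωB97M-V/def2-TZVP//B3LYP-D3(BJ)/def2-SVP in the gas phase that comes to 44.2 kcal/mol.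

B: And where does the step lead?

A: The step has a reaction energy of -45.9 kcal/mol in electronic energy between the minima at the two ends of the path at B3LYP-D3(BJ)/def2-SVP in the gas phase. The path shows a reaction energy of -41.5 kcal/mol in electronic energy between the minima at the two ends of the path at ωB97M-V/def2-TZVP//B3LYP-D3(BJ)/def2-SVP in the gas phase.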